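Which bonds change in `C/[N+:4]([CH2-:1])=[CH:5]/C#N.NC(=O)[CH:3]=[CH2:2]>>C[N:4]1[CH2:1][C@@H:3](C(N)=O)[CH2:2][C@H:5]1C#N`, and how high is the barrier of this step?

In `C/[N+:4]([CH2-:1])=[CH:5]/C#N`, a methyl group sits on N4, a cyano group and one hydrogen sit on C5, and C1 carries two hydrogens; N4 bears the formal positive charge, C1 bears the formal negative charge, and a double bond joins N4 to C5. In `NC(=O)[CH:3]=[CH2:2]`, C3 bears a primary amide group and one hydrogen, and C2 is the methylene end of the double bond C2-C3. As drawn, from left to right, this step is a 1,3-dipolar cycloaddition of an azomethine ylide to an alkene.

The reacting atoms of the ylide are C1 and C5, the two carbons on either side of N4, and those of the alkene are C2 and C3. Two bonds form, both between carbons. C5-C2 forms between the cyano-bearing carbon and the methylene end of the alkene. C1-C3 forms between the methylene end of the ylide and the amide-bearing carbon. C2-C3 drops to a single bond. The carbon-nitrogen double bond at the cyano-bearing carbon becomes a single bond as well, and the two formal charges are gone. The transition state of this step is exo, with the amide carbonyl group s-trans to the reacting double bond C2-C3.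

The product `C[N:4]1[CH2:1][C@@H:3](C(N)=O)[CH2:2][C@H:5]1C#N` is a neutral pyrrolidine with one new five-membered ring, closed through N4, C1, C3, C2 and C5. The methyl group stands on the ring nitrogen, while C3 and C5 are now stereocentres, bearing the amide group and the cyano group.

On geometries from B3LYP-D3(BJ)/def2-SVP throughout: electronic energies in the gas phase, with barriers from the complex of the two partners. The two molecules first bind to a complex that lies 9.2 kcal/mol below them at M06-2X/def2-TZVP; the saddle point lies above that complex and 3.4 kcal/mol below the separated molecules: hence the barriers here count from the complex. This step's barrier reads 5.8 kcal/mol at M06-2X/def2-TZVP and 5.5 kcal/mol at ωB97M-V/def2-TZVP, a move by -0.3 kcal/mol. Its class, 308 steps computed alike, has a median of -0.3 kcal/mol for that change, with eight of ten from -0.6 kcal/mol to +0.2 kcal/mol: this step lies inside that span. Between M06-2X/def2-TZVP and ωB97M-V/def2-TZVP the class's median move is small, -0.3 kcal/mol: on a next step of this class computed alike it is the allowance that counts: 0.5 kcal/mol around the barrier at M06-2X/def2-TZVP with the median added, as in eight of ten or more of these steps. For this step the sum is 5.5 kcal/mol and the barrier at ωB97M-V/def2-TZVP 5.5 kcal/mol: 0.0 kcal/mol apart, within the allowance; without the median added the miss is 0.3 kcal/mol; this step is one of the 308 steps counted.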